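`COCc1ccc([C:3]2=[CH:6][C:2](=[O:10])[C:4](=[O:8])[O:9]2)cc1`

A benzene ring, with a methoxymethyl group para to its point of attachment, sits on C3. C3 is bonded to the ring oxygen O9, whose other bond runs to C4. C4 bears the carbonyl oxygen O8 and is bonded to C2, which bears the carbonyl oxygen O10, so two carbonyl groups stand side by side. C6, with one hydrogen, links C2 to C3 and is double-bonded to C3. That closes a five-membered ring of four carbons and one oxygen. The reaction as drawn is `COCc1ccc([C:3]2=[CH:6][C:2](=[O:10])[C:4](=[O:8])[O:9]2)cc1>>COCc1ccc([C:3]([CH:6]=[C:2]=[O:10])=[O:9])cc1.[C-:4]#[O+:8]`.

As drawn, from left to right, this step is a loss of carbon monoxide from a furan-2,3-dione to an alpha-oxoketene.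

The left side is the single molecule `COCc1ccc([C:3]2=[CH:6][C:2](=[O:10])[C:4](=[O:8])[O:9]2)cc1`. The right side holds two molecules: the open-chain `COCc1ccc([C:3](=[O:9])[CH:6]=[C:2]=[O:10])cc1` and carbon monoxide, `[C-:4]#[O+:8]`. Two bonds break, O9-C4 and C4-C2, and these are the two ring bonds at C4. With both gone, C4 and O8 leave as one unit and the ring is open. No bond forms between atoms that were apart on the left side. As drawn on the right, C4 and O8 share a triple bond, with a formal minus charge on C4 and a formal plus charge on O8. O9-C3 rises to a double bond, which makes C3 a ketone carbon attached to the benzene ring. C6-C3 drops to a single bond. C2-C6 rises to a double bond, and C2 becomes the end carbon of the ketene, carrying O10.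

Everything here is at B3LYP-D3(BJ)/def2-SVP in the gas phase, the geometries and harmonic frequencies too; each reaction energy is the difference between the separate, relaxed molecules of the two sides: what the product side has, less what the reactant side has; throughout this class one molecule becomes two. This step's reaction energy is 22.7 kcal/mol in electronic energy and 18.3 kcal/mol with zero-point energy: a correction of -4.4 kcal/mol. Zero-point energy is what vibrations hold even at absolute zero; where one molecule splits, some of its vibrations turn into translation and rotation of the two parts, which takes from the product side's zero-point energy. Leaving the class aside and counting all 8,144 computed steps in which one molecule becomes two, none larger than 24 non-hydrogen atoms, the median correction is -3.8 kcal/mol, four in five from -5.0 kcal/mol to -2.4 kcal/mol; so a step of no known class is estimated by its electronic reaction energy less 3.8 kcal/mol, with 1.4 kcal/mol as the margin. In this class by itself 350 steps are counted: a median correction of -4.3 kcal/mol, with four in five from -4.5 kcal/mol to -3.9 kcal/mol; this step lies inside that range. On a further step of the class the estimate of the reaction energy with zero-point energy is its electronic reaction energy less 4.3 kcal/mol, give or take 0.4 kcal/mol, as far as that range reaches from the median; a margin here is on the correction alone, not on the reaction energy's own accuracy. For this step the count of molecules alone leads to 18.9 kcal/mol, the calculation to 18.3 kcal/mol: a gap of 0.6 kcal/mol, inside the count's margin of 1.4 kcal/mol. By the class's median, 22.7 kcal/mol less 4.3 kcal/mol, the estimate for this step is 18.4 kcal/mol: a gap of 0.1 kcal/mol to the computed 18.3 kcal/mol, inside the class's margin of 0.4 kcal/mol; of the two the class's rule lands nearer. On the same geometries the more reliable ωB97M-V/def2-TZVP gives this step an electronic reaction energy of +14.6 kcal/mol.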